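`[CH:7]#[N+:9][NH-:6].Fc1c(F)c(F)c([C:5]#[CH:2])c(F)c1F>>Fc1c(F)c(F)c(-[c:5]2[nH:6][n:9][cH:7][cH:2]2)c(F)c1F`

`[CH:7]#[N+:9][NH-:6].c1cc([C:5]#[CH:2])ccn1>>c1cc(-[c:5]2[nH:6][n:9][cH:7][cH:2]2)ccn1`

Taken from left to right as drawn, each of the two reactions is a 1,3-dipolar cycloaddition of a nitrile imine to an alkyne.

Both the pentafluorophenyl member and the 4-pyridyl member have the same nitrile imine on the left-hand side: C7 carries one hydrogen and is triply bonded to N9, N9 bears the positive formal charge, and N6 carries one hydrogen and bears the negative formal charge. Its partner in each case is a terminal alkyne, drawn with a triple bond at C2-C5, with a hydrogen on C2 and the varied group on C5. The right-hand side of each reaction is a single molecule built on a five-membered ring of C5, N6, N9, C7 and C2. Two bonds form, the same two in both reactions: C7-C2 and N6-C5. No connection between labelled atoms is gone. C7-N9 and C2-C5 are triple bonds on the left-hand side and ring bonds on the right-hand side, and the formal charges on N9 and N6 are absent from the right-hand side. The one group that is changed is the ring on C5. In the pentafluorophenyl member it is a six-carbon ring with fluorine on its five remaining carbons; in the 4-pyridyl member it is a six-membered ring with one nitrogen, placed opposite the carbon bonded to C5. On both sides of both reactions this group sits directly on C5, an atom whose bonds change.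

The reaction energies compared come from the single level B3LYP-D3(BJ)/def2-SVP, for the gas phase; both reaction energies are defined alike: the difference between the separate, relaxed molecules of the two sides, with the left-hand side subtracted; the structures of reactants and products were optimised once, at B3LYP-D3(BJ)/def2-SVP, and their harmonic frequencies come from that level too; a difference of 1.0 kcal/mol or less is too close to call; above that, the lower reaction energy is the more negative or less positive one; each free energy is that of ideal gases at 1 atm and 298.15 K; where two molecules become one, the free motion of two is traded for vibration in one, and the entropy so lost puts the reaction energy in free energy above the electronic one.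

The pentafluorophenyl member's reaction energy in electronic energy amounts to -112.6 kcal/mol, the 4-pyridyl member's to -111.0 kcal/mol: the pentafluorophenyl member is lower in reaction energy by 1.6 kcal/mol.

In free energy the pentafluorophenyl member shows a reaction energy of -93.7 kcal/mol, the 4-pyridyl member one of -91.9 kcal/mol; the two differ by 1.8 kcal/mol, with the pentafluorophenyl member the lower.

The difference, the 4-pyridyl member's reaction energy less the pentafluorophenyl member's, is itself a reaction energy: that of a formal exchange, the 4-pyridyl member's reaction run forwards and the pentafluorophenyl member's run backwards.

The shifts from electronic energy to free energy are +18.9 kcal/mol (the pentafluorophenyl member) and +19.1 kcal/mol (the 4-pyridyl member): the difference goes from +1.6 kcal/mol to +1.8 kcal/mol, a change of 0.2 kcal/mol.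

In this class, where 190 pairs of 199 reactions are counted, a reaction energy shifts by 19.4 kcal/mol in the median, a difference by 0.5 kcal/mol (sizes only); eight in ten differences change by 1.0 kcal/mol at most; a lower member can be named in electronic energy in 136 pairs: in free energy the same member is lower in 130, the other in 1, and the call is too close in 5; this pair is one of the pairs counted for the class.

For one more pair from the class, carry the difference in electronic energy over unchanged; eight times out of ten the difference in free energy lies within 1.0 kcal/mol of that; the ranking is kept in 130 of 136 ranked pairs; one reaction energy alone shifts by 19.4 kcal/mol in the median, at least double the 0.5 kcal/mol of a difference; the accuracy of the harmonic treatment is not what these counts test.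

This pair's own difference changes by 0.2 kcal/mol between the two settings, within the rule's 1.0 kcal/mol; the ranking is the same both times: the pentafluorophenyl member lies lower in electronic energy and in free energy.

How often such an estimate holds was counted on some computed cases of the class; for further cases it may hold less often.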